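`FC(F)(F)O/[CH:5]=[CH:3]/[CH2:4][O:7][C:8](C(F)(F)F)=[NH:9]`

Start with the atoms as drawn. C5 carries the trifluoromethoxy group and a hydrogen, and it is doubly bonded to C3. C3 is joined to C4, a methylene carbon. O7 links C4 to C8, C8 carries a trifluoromethyl group and is doubly bonded to N9, and N9 bears one hydrogen. So a fluorinated group sits on each of the atoms C5 and C8.

The reaction as drawn is `FC(F)(F)O/[CH:5]=[CH:3]/[CH2:4][O:7][C:8](C(F)(F)F)=[NH:9]>>FC(F)(F)O[C@H:5]([NH:9][C:8](C(F)(F)F)=[O:7])[CH:3]=[CH2:4]`. The step drawn here, read from left to right, is a [3,3]-sigmatropic rearrangement of an allylic imidate to an amide (the Overman type).

Comparing the two sides, N9-C5 forms and O7-C4 breaks. C8-O7 rises to a double bond and N9-C8 drops to a single bond. C4-C3 rises to a double bond and C3-C5 drops to a single bond. These bonds run through the six atoms N9, C8, O7, C4, C3 and C5. The trifluoromethoxy group stays on C5 and the trifluoromethyl group stays on C8 on both sides of the arrow. In the product, C5 is drawn as a stereocentre, with a hydrogen, the trifluoromethoxy group, N9 and C3 around it, and C3 and C4 end the chain as a terminal alkene.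

The drawing says nothing on energies or bond lengths along the way. The level is B3LYP-D3(BJ)/def2-SVP in the gas phase, the energies are given in electronic energy and a barrier is counted from the minimum at the reactant end of the path, unless something else is named. Charges are IAO charges and bond orders are Wiberg bond orders in the IAO basis.

The atoms to watch are the pair N9 and C5, joined only in the product, and the pair O7 and C4, joined only in the reactant. In the calculation, once 4% of the stretch of the path in which the bonds change lies behind, the electronic energy at B3LYP-D3(BJ)/def2-SVP in the gas phase has come to 19.6 kcal/mol above the minimum at the reactant end of the path; N9-C5 measures 2.48 Å (bond order 0.05), O7-C4 measures 1.55 Å (0.80).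

Where does the transition state lie? The transition state is reached at 41% of the stretch of the path in which the bonds change. Back at the pairs N9 and C5, O7 and C4, once 41% of the stretch of the path in which the bonds change lies behind, the electronic energy at B3LYP-D3(BJ)/def2-SVP in the gas phase has come to 31.6 kcal/mol above the minimum at the reactant end of the path; N9-C5 measures 2.18 Å (bond order 0.29), O7-C4 measures 2.01 Å (0.34). The climb of the step comes out as a 31.6 kcal/mol barrier above the minimum at the reactant end of the path, in electronic energy at B3LYP-D3(BJ)/def2-SVP in the gas phase. Beside it stands a 36.3 kcal/mol barrier above the minimum at the reactant end of the path, in electronic energy at ωB97M-V/def2-TZVP//B3LYP-D3(BJ)/def2-SVP in the gas phase. The reacting atoms at this saddle point form a ring of six atoms, in the chair shape.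

How far have the bond changes come at that saddle point? Judged by how far the bond changes have come at the transition state, 45% on average (under 40% early, over 60% late), the transition state is central; the per cent of the stretch says where it lies on the way, which is another measure.

Do N9-C5 and O7-C4 change together or one after the other? Along the path O7-C4 changes before N9-C5. Each of the two bonds has its own mark on the stretch: O7-C4 reaches half of its change at 33% of the stretch of the path in which the bonds change, and N9-C5 reaches half of its change at 57% of that stretch. At the saddle point itself, O7-C4 is further along than N9-C5 at the transition state. The path runs in one stage.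

The path goes on beyond the point at 41% of the stretch of the path in which the bonds change: the energy there is still 46.7 kcal/mol above the minimum at the product end of the path. The step has a reaction energy of -15.1 kcal/mol between the minima at the two ends of the path, in electronic energy at B3LYP-D3(BJ)/def2-SVP in the gas phase.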